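The forecaster could see the two drawn structures, the list of bonds that change, and the method and medium to be used. It could see no energy, no distance and no bond order. The reactant is `[H]/N=C(\C)C(C)C(=C)N` and the product is `[H]/N=C(\C)C/C(N)=C/C`; with labels the step reads `[H]/N=[C:3](\C)[CH:4](C)[C:6](N)=[CH2:8]>>[H]/N=[C:3](\C)[CH2:8]/[C:6](N)=[CH:4]/C`.

Read off the drawings, the job is simple to state. C3 is the imine carbon, and it carries a methyl group. In the reactant it is attached to C4, a saturated carbon with a methyl group of its own. C4 is joined to C6, which bears the amino group and a double bond to the terminal methylene C8. In the product C3 has moved from one end of this three-carbon unit to the other. C4-C3 breaks and C3-C8 forms. C6-C8 drops to a single bond, and C4-C6 rises to a double bond. The amino group stays on C6. The reacting atoms C3, C4, C6 and C8 make up a ring of four atoms at the transition state.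

The forecaster reasoned that a shift of a carbon group of this kind is electronically disfavoured, so that the migrating carbon would hover over the three-carbon unit with both bonds stretched and weak. It thought that the amino group on C6 and the imine on C3 would each steady some of the character building up, so the climb should be eased against that of a plain alkyl shift. The forecaster argued that with no solvent to support charge separation the climb should still be a hard one. The forecaster judged the two ends of the step to be alike in bonding and close in energy, so it expected a midway transition state with C3 about equally distant from C4 and C8. It guessed the forming distance to be marginally the longer of the two.

Now to the geometry of the saddle point. The optimised structure has C3-C8 at 1.85 Å at the transition state, and the forecast of 2.25 Å for C3-C8 is 0.40 Å longer than the calculated value. For scale, the finished bond is C3-C8 at 1.51 Å at the product end of the path. The departing bond starts as C4-C3 at 1.53 Å at the reactant end of the path. The calculation finds C4-C3 at 1.88 Å at the transition state; on this distance, the forecast of 2.18 Å for C4-C3 is 0.30 Å longer than the calculated value.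

How strongly is C3 bound to each neighbour at that point? A word on terms: by bond order is meant the Wiberg bond order in the IAO basis, by charge the IAO charge, at B3LYP-D3(BJ)/def2-SVP. The migrating carbon is tied in through C3-C8 with a bond order of 0.58 at the transition state and C4-C3 with a bond order of 0.54. Within the three-carbon unit there are C4-C6 with a bond order of 1.15 and C6-C8 with a bond order of 1.12. Counted as progress, the two forming and breaking bonds have made 50% of their change in bond order on average. The blind forecast that the transition state would be central holds: this is a central transition state.

What remains is the height of the climb. For the energies, barriers are counted from the minimum at the reactant end of the path; unless something else is named they are given in electronic energy, in the gas phase, at M06-2X/def2-TZVP//B3LYP-D3(BJ)/def2-SVP. Between the two ends the computation gives a reaction energy in electronic energy between the minima at the two ends of the path at M06-2X/def2-TZVP//B3LYP-D3(BJ)/def2-SVP in the gas phase that comes to -0.7 kcal/mol. Getting C3 across takes a barrier of 75.0 kcal/mol in electronic energy above the minimum at the reactant end of the path at M06-2X/def2-TZVP//B3LYP-D3(BJ)/def2-SVP in the gas phase. As to that figure, the blind forecast of 38.0 kcal/mol for the barrier in electronic energy above the minimum at the reactant end of the path at M06-2X/def2-TZVP//B3LYP-D3(BJ)/def2-SVP in the gas phase lies 37.0 kcal/mol under the calculated value.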